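`COC(=O)Oc1ccc([C:9]#[N+:7][S-:3])cc1.Cl[C:5]#[CH:1]>>COC(=O)Oc1ccc(-[c:9]2[n:7][s:3][cH:1][c:5]2Cl)cc1`

`COC(=O)Oc1ccc([C:9]#[N+:7][S-:3])cc1.Br[C:5]#[CH:1]>>COC(=O)Oc1ccc(-[c:9]2[n:7][s:3][cH:1][c:5]2Br)cc1`

One class holds both reactions shown: taken from left to right as drawn, either one is a 1,3-dipolar cycloaddition of a nitrile sulfide to an alkyne.

The chloro member and the bromo member start from one and the same nitrile sulfide. It is a benzene ring with a methyl carbonate group on one carbon and, on the carbon opposite, the unit C9, N7, S3. C9 is triply bonded to N7, which carries a formal plus charge, and N7 is singly bonded to S3, which carries a formal minus charge. The other molecule on the left-hand side is a terminal alkyne with the triple bond C5-C1; C1 carries a hydrogen and C5 carries a halogen. On the right-hand side of each reaction stands one molecule. It contains a five-membered ring of three carbons, one nitrogen and one sulfur. Around that ring the atoms run C9, N7, S3, C1, C5 and back to C9, with the benzene ring on C9. In both reactions the right-hand side has two bonds that the left-hand side lacks: C9-C5 and S3-C1 are new bonds. Gone are the triple bonds C9-N7 and C5-C1, whose atoms remain neighbours in the ring, and the formal charges on N7 and S3. The one group that is changed is the halogen: a chlorine atom in the chloro member, a bromine atom in the bromo member. On either side it sits directly on C5, an atom whose bonds change: on the left-hand side in the triple bond C5-C1, on the right-hand side in the ring, where C5 is one end of the new bond C9-C5.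

The reaction energies compared come from the single level B3LYP-D3(BJ)/def2-SVP, for the gas phase; neither kind of energy has structures of its own: structures and harmonic frequencies are those of B3LYP-D3(BJ)/def2-SVP; either member's reaction energy is a difference between the separate, relaxed molecules of the two sides: right-hand side less left-hand side; two reaction energies within 1.0 kcal/mol of each other are too close to call; otherwise the more negative one is named as the lower; the conditions behind a free energy are an ideal gas at 1 atm for each molecule, and 298.15 K; a product that is one molecule has less free motion than the two reactants had, and only the free energy counts that loss of entropy.

In electronic energy the chloro member shows a reaction energy of -83.7 kcal/mol, the bromo member one of -83.1 kcal/mol: a difference of 0.6 kcal/mol, too close to call.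

The chloro member has a reaction energy of -67.5 kcal/mol in free energy, the bromo member one of -66.1 kcal/mol, so that the chloro member lies 1.4 kcal/mol lower.

On paper, the bromo member's reaction forwards and the chloro member's backwards add up to an exchange, whose energy is the bromo member's reaction energy less the chloro member's.

The step from electronic energy to free energy changes the reaction energy of the chloro member by +16.2 kcal/mol and that of the bromo member by +17.0 kcal/mol: the difference goes from +0.6 kcal/mol to +1.4 kcal/mol, a change of 0.8 kcal/mol.

Within the class (363 counted pairs from 281 reactions), by size, reaction energies shift by 16.9 kcal/mol in the median and differences change by 0.3 kcal/mol; eight in ten differences change by no more than 0.8 kcal/mol; a lower member is named in electronic energy in 186 pairs; in free energy that member stays lower in 170, gives way in none, and the call is too close in 16; this pair is one of the pairs counted for the class.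

Given a further pair from this class, estimate the difference in free energy by the one in electronic energy; eight times out of ten the two lie within 0.8 kcal/mol; the lower member stays the lower in 170 of 186 pairs that can be ranked; for a single reaction energy the median shift is 16.9 kcal/mol: at least twice a difference's 0.3 kcal/mol; the counts compare one setting with the other and give no verdict on the harmonic treatment.

For this pair the rule is off by 0.8 kcal/mol, a miss within the 0.8 kcal/mol that covers eight pairs in ten; and a ranking is possible in free energy (the chloro member lower) but not in electronic energy.

How often such an estimate holds was counted on some computed cases of the class; for further cases it may hold less often.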